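What the forecaster could see in this case was limited to the drawn structures, the list of bonds that change, and the method to be used; no energy, length or bond order of the calculation lay before it. The reactant is `C/[C:5](O)=[C:9](/N)[C:4](=[O:2])[NH2:8]` and the product is `C[C:5](O)([C:9](N)=[C:4]=[O:2])[NH2:8]`. Read off these drawings, the amino group N8 leaves the carbonyl carbon C4 and ends on C5, the carbon that bears the methyl and the hydroxyl group. C4-N8 breaks and C5-N8 forms. C9 lies between the two carbons and carries an amino group of its own. C9-C5 drops to a single bond, and C4-C9 rises to a double bond, which leaves C4 doubly bonded on both sides in the product. The reacting atoms form a ring of four atoms at the transition state.

The forecaster reasoned that a shift of nitrogen through such a small ring should be electronically disfavoured. It reasoned that one lone pair on the migrating nitrogen would have to bridge both carbons while the pi system reorganises. The forecaster thought that the delocalisation of the reactant would be given up and that the cumulated product would be costly. From this it expected a high barrier. The forecaster inferred that a step so costly in energy should have a late saddle point, one that would look like the product. It expected the forming bond to be already fairly short there and the breaking bond to be noticeably stretched, and it expected the breaking bond to be the longer of the two.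

The geometry of the saddle point is the natural place to begin. For the new bond, the optimised structure has a C5-N8 distance of 1.90 Å at the transition state, against a C5-N8 distance of 1.44 Å at the product end of the path. The blind forecast of 1.85 Å for C5-N8 at the transition state came out 0.05 Å too short, which counts as a hit. The bond that is given up starts from a C4-N8 distance of 1.38 Å at the reactant end of the path, and the saddle point shows a C4-N8 distance of 1.55 Å at the transition state. For this second distance, the forecast of 2.00 Å for C4-N8 came out 0.45 Å too long. The vibration that carries the system across the saddle has a single imaginary frequency of 395i cm-1, and within it C5-N8 makes up 92% of the stretching of the two forming and breaking bonds in the imaginary mode.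

How far the bonding itself has changed is a separate question from distance, and a convention is needed to address it: bond orders are Wiberg bond orders in the IAO basis and charges are IAO charges, at B3LYP-D3(BJ)/def2-SVP. By this measure C5-N8 has made 48% of its change in bond order at the transition state, and C4-N8 has made 31% of its change in bond order. The framework of the ring appears with a C9-C5 bond order of 1.08 and a C4-C9 bond order of 1.36. As a summary of the two bonds to nitrogen, the two forming and breaking bonds have made 40% of their change in bond order on average. Concerning the position of the saddle point along the path, the blind forecast that the transition state would be late does not hold: this is an early transition state.

There remains the height of the saddle point. The convention for energies is this: what follows is electronic energy at M06-2X/def2-TZVP on geometries from B3LYP-D3(BJ)/def2-SVP in the gas phase wherever nothing else is named, with each barrier counted from the minimum at the reactant end of the path. The two minima are separated by a reaction energy in electronic energy between the minima at the two ends of the path at M06-2X/def2-TZVP//B3LYP-D3(BJ)/def2-SVP in the gas phase that comes to 29.0 kcal/mol. Along the way the path has a single stage. The calculation finds a 53.6 kcal/mol barrier in electronic energy above the minimum at the reactant end of the path at M06-2X/def2-TZVP//B3LYP-D3(BJ)/def2-SVP in the gas phase. Set against that figure, the blind forecast of 58.0 kcal/mol for the barrier in electronic energy above the minimum at the reactant end of the path at M06-2X/def2-TZVP//B3LYP-D3(BJ)/def2-SVP in the gas phase came out 4.4 kcal/mol too high.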